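`[H]/N=[C:2](\[O:3][CH:6]=O)[CH:4]=[O:8]>>[O+:8]#[C-:4].O=[CH2:6].N=[C:2]=[O:3]` Of the bonds that form or break here, is it the bond between the ester oxygen and the formyl carbon of the formate group that has come furthest at the transition state? As drawn, the reactant `[H]/N=[C:2](\[O:3][CH:6]=O)[CH:4]=[O:8]` is an imine carbon that bears a formyl group and a formate group. It falls apart into `[O+:8]#[C-:4]`, `O=[CH2:6]` and `N=[C:2]=[O:3]`. C6-H4 forms, while C4-H4, O3-C6 and C2-C4 break. In the calculation, where the path ends, the product molecules lie side by side in one complex.

In the order reactant end of the path, transition state, product end, the bonds that change have these Wiberg orders (IAO basis, at B3LYP-D3(BJ)/def2-SVP): C6-H4 0.00, 0.60, 0.91; C4-H4 0.90, 0.30, 0.00; O3-C6 1.05, 0.26, 0.00; C2-C4 0.94, 0.79, 0.00; C4-O8 1.95, 2.26, 2.51; C2-O3 0.93, 1.42, 1.89. O3-C6 joins the ester oxygen to the formate carbon, and C2-C4 joins the imine carbon to the aldehyde carbon; among the bonds that form or break the one furthest along at the transition state is O3-C6, which breaks, at 76% of its change in bond order; the one least far along is C2-C4, which breaks, at 16%.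

Again reactant end, transition state, product end of the path: the named atoms' IAO charges, at B3LYP-D3(BJ)/def2-SVP, in e: O8 -0.32, -0.15, -0.18; C4 0.24, 0.39, 0.17; H4 0.10, 0.05, 0.11; C6 0.40, 0.24, 0.16; O3 -0.34, -0.47, -0.36; C2 0.29, 0.35, 0.52. C4 is the aldehyde carbon, bonded to H4, O8 and C2, and O3 is the oxygen bridging C2 and C6; of the three places it is at the transition state that C4 is most positive: by 0.15 e against the reactant end of the path, by 0.22 e against the product end; of the three places it is at the transition state that O3 is most negative: by 0.13 e against the reactant end of the path, by 0.11 e against the product end. C6 is the formate carbon, the atom to which H4 goes; the two largest shifts toward negative charge among the named atoms on the way to the transition state are C6's and O3's: 0.16 e and 0.13 e. O8 is the aldehyde oxygen, bonded to C4 alone; on the way to the transition state O8 and C4 have become more positive by 0.17 e and 0.15 e: the two largest such shifts among the named atoms. Added up over the changing bonds that end at one atom, the Wiberg orders at the reactant end of the path, at the transition state and at the product end come to: C4 (C4-H4, C2-C4 and C4-O8): 3.79, 3.35, 2.51, at the transition state neither lowest nor highest by as much as 0.10; O3 (O3-C6 and C2-O3): 1.98, 1.68, 1.89, lowest at the transition state; C6 (C6-H4 and O3-C6): 1.05, 0.86, 0.91, at the transition state neither lowest nor highest by as much as 0.10. Lowest at the transition state, by 0.10 or more against both ends, in 84, neither lowest nor highest by that much in 15, highest in 1: that is how the sum of the orders of an atom's changing bonds stands in every 100 labelled carbon and hydrogen atoms, in the steps computed for this set as this one was, that have two or more such bonds and are more positive at the transition state than at either end of the path; C4 is among the 15 in which it is neither. For the fragmentation of the imine into its three molecules the calculation gives a barrier in electronic energy above the minimum at the reactant end of the path at ωB97M-V/def2-TZVP//B3LYP-D3(BJ)/def2-SVP in the gas phase that comes to 57.0 kcal/mol.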